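Start with what you can read off the drawing, `C[Si:9](C)(C)[C@@H:5]1[CH:7]=[CH:1][C:8](C(=O)C(F)(F)F)=[CH:6]1>>C[Si:9](C)(C)[C@H:7]1[CH:5]=[CH:6][C:8](C(=O)C(F)(F)F)=[CH:1]1`: a trimethylsilyl group sits on C5, the one saturated ring carbon, and C5 also carries a hydrogen. The step drawn here, read from left to right, is a [1,5]-sigmatropic shift of a silyl group around a cyclopentadiene ring. What stands next to C5? Its two ring neighbours, C7 and C6, each carry one hydrogen and nothing else. Go round the five-membered ring and you meet C5, C7, C1, C8 and C6 in turn, with C7-C1 and C8-C6 drawn as the double bonds. Where is the other substituent? A trifluoroacetyl group stands on C8, so C8 bears no hydrogen, and the carbonyl carbon of that group is joined straight to the ring. C8 has C1 and C6 as its ring neighbours, and C1 carries one hydrogen. You can see that the trifluoroacetyl group sits on neither C5 nor C7, the two carbons that exchange the silicon.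

Now, which bonds change? Si9-C5 breaks and Si9-C7 forms, so the silyl group passes from C5 to the ring carbon directly joined to it. The double bonds of the ring change places as well: C7-C1 drops to a single bond, C8-C6 drops to a single bond, C5-C6 rises to a double bond, and C1-C8 rises to a double bond. What is new in the product? C7 is now the saturated ring carbon, bearing the trimethylsilyl group and a hydrogen, and C5 is a doubly bonded ring carbon with its one hydrogen.

Barriers from the reactant at its lowest located minimum, in electronic energy, in the gas phase, on geometries optimised at B3LYP-D3(BJ)/def2-SVP. From B3LYP-D3(BJ)/def2-SVP to B3LYP-D3(BJ)/def2-TZVP this step's barrier goes from 14.0 kcal/mol to 14.2 kcal/mol: by +0.2 kcal/mol. For that change the class's median is -0.1 kcal/mol over 212 steps computed alike; eight of ten lie between -0.5 kcal/mol and +0.3 kcal/mol; this step lies inside that span. A small median move, -0.1 kcal/mol: on a next step of this class computed alike allow for 0.4 kcal/mol around the barrier at B3LYP-D3(BJ)/def2-SVP with the median added: so near the sum came to the barrier at B3LYP-D3(BJ)/def2-TZVP in eight of ten or more of these steps. For this step the sum is 13.9 kcal/mol and the barrier at B3LYP-D3(BJ)/def2-TZVP 14.2 kcal/mol: 0.3 kcal/mol apart, within the allowance.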